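`COc1cccc([C:1](=[O:4])[CH:6]=[C:8]=[O:2])c1.C[C:9]#[CH:10]>>COc1cccc(-[c:1]2[o:4][cH:10][c:9](C)[c:8](=[O:2])[cH:6]2)c1`

`Fc1c(F)c(F)c([C:1]([CH:6]=[C:8]=[O:2])=[O:4])c(F)c1F.C[C:9]#[CH:10]>>C[c:9]1[c:8](=[O:2])[cH:6][c:1](-c2c(F)c(F)c(F)c(F)c2F)[o:4][cH:10]1`

Read from left to right, both reactions drawn here are of one class: each is a [4+2] cycloaddition of an alpha-oxoketene with an alkyne to a 4H-pyran-4-one.

One change between the two drawings: C1 carries a 3-methoxyphenyl ring in the 3-methoxyphenyl member and a pentafluorophenyl ring in the pentafluorophenyl member. Note for later: the methoxy group stands meta to the ring carbon joined to C1, while in the other aryl ring all five remaining ring carbons carry fluorine.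

Everything else is shared. In both, the ketene partner has C1 as a carbonyl carbon double-bonded to O4, then C6, a CH, then C8, the ketene carbon, double-bonded to C6 and to O2. The other partner is propyne, with C9 carrying the methyl group and C10 the terminal CH.

Two bonds form, O4-C10 and C8-C9, and nothing breaks as drawn. O4-C1 drops to a single bond, C1-C6 rises to a double bond, C6-C8 drops to a single bond, and the triple bond C10-C9 becomes a double bond.

Location of the changed group: it is attached to C1, and C1 itself gets no new bond partner. C1 is next to O4, an end of a forming bond, so the aryl ring sits one atom off the reacting end.

Each product has a new six-membered ring holding one oxygen. Its path runs O4, C1, C6, C8, C9, C10 and back to O4, with O2 as the carbonyl oxygen on C8, the methyl group on C9 and the aryl ring on C1.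

The geometries come from the gas phase for both media; two barriers that lie 1.0 kcal/mol or less apart count as too close to call; the barriers are told in electronic energy, all of them at B3LYP-D3(BJ)/def2-SVP; a barrier means, for both members, the height above the separated molecules.

For the 3-methoxyphenyl member the barrier in the gas phase is 17.5 kcal/mol, for the pentafluorophenyl member it is 15.6 kcal/mol; between the two lies a gap of 1.9 kcal/mol, the pentafluorophenyl member being the lower.

The barriers in a conductor-like polarizable continuum model of toluene are 19.1 kcal/mol for the 3-methoxyphenyl member and 17.2 kcal/mol for the pentafluorophenyl member, a gap of 1.9 kcal/mol with the pentafluorophenyl member as the lower.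

The 3-methoxyphenyl member's barrier moves by +1.6 kcal/mol from the gas phase to the conductor-like model of toluene, the pentafluorophenyl member's by +1.6 kcal/mol; the gap, the pentafluorophenyl member's barrier less the 3-methoxyphenyl member's, stays at -1.9 kcal/mol: no move, to the tenth.

Among 299 counted pairs that 216 reactions of the class form, the same change of medium moves a barrier by 1.4 kcal/mol in the median and a pair's gap by 0.2 kcal/mol, sizes without sign; eight of ten gaps move by 0.4 kcal/mol or less; among the 196 pairs with a called gap in the gas phase the order is the same in the conductor-like model of toluene for 181, the other way round for none and too close to call for 15; the count holds this pair too.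

With a further pair of the class in view, the gap in the conductor-like model of toluene is usually found within 0.4 kcal/mol of the gap in the gas phase; against a gap's 0.2 kcal/mol, a barrier's own median move is 1.4 kcal/mol: twice as much or more; none of these numbers says how accurate the continuum model is.

This pair's own move of the gap, 0.0 kcal/mol, lies within the 0.4 kcal/mol of eight in ten; the pentafluorophenyl member has the lower barrier in the gas phase and in the conductor-like model of toluene alike: the order holds.

How often such an estimate holds was counted on some computed cases of the class; for further cases it may hold less often.

On the same geometries the more reliable ωB97M-V/def2-TZVP gives gas-phase barriers of 25.8 kcal/mol for the 3-methoxyphenyl member and 23.4 kcal/mol for the pentafluorophenyl member.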